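Which bonds change in the step `N#C[C@@H:2]1[C:5](=O)[CH:8]=[C:9]1Br>>N#C/[CH:2]=[C:9](/Br)[CH:8]=[C:5]=O`, and what sits at its reacting atoms? C2 carries the cyano group and one hydrogen, and it is a stereocentre as drawn. C5 is the carbonyl carbon, C9 carries the bromine, and C8 carries one hydrogen. The reactant is a four-membered ring that holds a ketone and one carbon-carbon double bond. As drawn, from left to right, this step is an electrocyclic ring opening of a cyclobutenone to a vinylketene. C5-C2, the ring bond between the carbonyl carbon and the carbon with the cyano group, breaks, and no new pair of atoms is joined. C9-C2 rises to a double bond, and C8-C9 drops to a single bond. C5-C8 rises to a double bond. The product is an open chain running C2, C9, C8, C5, with C5 as its ketene carbon, doubly bonded to oxygen. The comparison is of electronic energies in the gas phase; both levels are run on one set of geometries, from B3LYP-D3(BJ)/def2-SVP; by reaction energy is meant the difference between the reactant and the product, each at its lowest located minimum. This step's reaction energy is -11.4 kcal/mol at B3LYP-D3(BJ)/def2-SVP and -13.6 kcal/mol at B3LYP-D3(BJ)/def2-TZVP, a shift of -2.2 kcal/mol. For this class (919 counted steps), shifts run from -2.9 kcal/mol to -0.7 kcal/mol in eight cases of ten, with a median of -1.8 kcal/mol; this step, one of those counted, lies inside that span. Given a further step of the class, the class's rule gives its reaction energy at B3LYP-D3(BJ)/def2-TZVP as the one at B3LYP-D3(BJ)/def2-SVP less 1.8 kcal/mol, usually to within 1.1 kcal/mol (how far the span above reaches from its median); the margin tells how well the one level can stand in for the other in this class, not how accurate either is. Worked on this step, -11.4 kcal/mol less 1.8 kcal/mol makes -13.2 kcal/mol, where B3LYP-D3(BJ)/def2-TZVP gives -13.6 kcal/mol, 0.4 kcal/mol away, inside the margin.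

How often such an estimate holds was counted on some computed cases of the class; for further cases it may hold less often.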